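`CCC[C:1]#[N+:8][S-:4].c1coc([CH:3]=[CH2:7])n1>>CCC[C:1]1=[N:8][S:4][C@H:3](c2ncco2)[CH2:7]1`

`CCC[C:1]#[N+:8][S-:4].C1CC1[CH:3]=[CH2:7]>>CCC[C:1]1=[N:8][S:4][C@@H:3](C2CC2)[CH2:7]1`

As drawn, from left to right, either reaction is a 1,3-dipolar cycloaddition of a nitrile sulfide to an alkene.

One thing differs between the two drawings: the group on C3. The oxazol-2-yl member carries an oxazol-2-yl group there. That group is a five-membered ring of three carbons, one oxygen and one nitrogen, attached through the carbon between oxygen and nitrogen. The cyclopropyl member has a cyclopropyl group in that place, a three-membered ring of carbon. Note for later: C3 is an alkene atom that gains a bond, and the changed group sits directly on it.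

The rest is shared. Both members use the same nitrile sulfide: a propyl chain on C1, C1 triply bonded to N8, and S4 on N8, with a formal plus on N8 and a formal minus on S4. The alkene part is C3 double-bonded to C7, and C7 is a bare methylene end.

Two bonds form: C1-C7 and S4-C3. As drawn, no bond breaks. C7-C3 drops to a single bond. C1-N8 is drawn triple in the nitrile sulfide and double in the product.

Each product is a five-membered ring of three carbons, one nitrogen and one sulfur. Going round: C1, N8, S4, C3, C7, back to C1. The propyl chain stays on C1, and the varied group stays on C3.

Both levels use one set of geometries, optimised at B3LYP-D3(BJ)/def2-SVP; the two barriers have the same kind of zero: the separated molecules; all barriers here are electronic energies in the gas phase; gaps of 1.0 kcal/mol or less are left uncalled.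

The barriers at M06-2X/def2-TZVP are 7.6 kcal/mol for the oxazol-2-yl member and 10.9 kcal/mol for the cyclopropyl member; the oxazol-2-yl member's is the lower by 3.3 kcal/mol.

At ωB97M-V/def2-TZVP the calculation gives 6.2 kcal/mol for the oxazol-2-yl member and 9.7 kcal/mol for the cyclopropyl member; the gap is 3.5 kcal/mol, and the lower barrier is the oxazol-2-yl member's.

The change from M06-2X/def2-TZVP to ωB97M-V/def2-TZVP moves the oxazol-2-yl member's barrier by -1.4 kcal/mol and the cyclopropyl member's by -1.2 kcal/mol; the gap between the two, counted as the cyclopropyl member's barrier less the oxazol-2-yl member's, changes from +3.3 kcal/mol to +3.5 kcal/mol, by 0.2 kcal/mol.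

For the 1,039 pairs counted in this class, which 586 reactions make up, a single barrier moves by a median of 1.3 kcal/mol, the gap of a pair by a median of 0.3 kcal/mol, signs left aside; eight of ten gaps stay within 0.5 kcal/mol; counted over the 696 pairs whose gap is called at M06-2X/def2-TZVP: the same order at ωB97M-V/def2-TZVP in 641, the other order in none, too close to call in 55; the count takes in this pair too.

When a further pair of the class is taken up, the gap at ωB97M-V/def2-TZVP is estimated as the gap at M06-2X/def2-TZVP, plus or minus 0.5 kcal/mol in eight cases of ten; a single barrier is another matter: its median move, 1.3 kcal/mol, is at least twice the gap's, 0.3 kcal/mol; these numbers are on the change of level alone, not on how true either level is.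

For this pair the gap's move is 0.2 kcal/mol: within the 0.5 kcal/mol that covers eight cases of ten; the pair's order holds: the oxazol-2-yl member has the lower barrier at M06-2X/def2-TZVP and at ωB97M-V/def2-TZVP.

How often such an estimate holds was counted on some computed cases of the class; for further cases it may hold less often.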